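`CC1(C)Cc2c(-c3cc[nH]n3)sc(SCCCO)c2[C:5](=[O:4])C1.[IrH+:7]1<-2<-3<-4<-5(<-[cH]6[cH]5[cH]2[cH-]4[cH]36)<-[NH2:6]CC[N:1]1S(=O)(C)=O`

The organic partner is a cyclohexanone fused to a thiophene, with its carbonyl carbon C5 bound directly to the thiophene ring, which also carries a pyrazole and a hydroxypropylthio chain; a dimethyl-substituted carbon sits elsewhere in the cyclohexanone ring, and the other partner is an iridium complex: `CC1(C)Cc2c(-c3cc[nH]n3)sc(SCCCO)c2[C:5](=[O:4])C1.[IrH+:7]1<-2<-3<-4<-5(<-[cH]6[cH]5[cH]2[cH-]4[cH]36)<-[NH2:6]CC[N:1]1S(=O)(C)=O>>CC1(C)Cc2c(-c3cc[nH]n3)sc(SCCCO)c2[C@H:5]([OH:4])C1.[Ir+:7]<-1<-2<-3<-45([NH:6]CC[N:1]5S(=O)(=O)C)<-[cH]5[cH]4[cH]3[cH-]1[cH]25`. The step is the reduction of a carbonyl group by an iridium hydride and the amine bound beside it. At the start and at the end the two molecules make up a single complex. The source of structures and energies is OrbMol v2 (a neural network potential). The ligands of Ir7 at the start include cyclopentadienyl and a mesylated ethylenediamine, and the whole is neutral, as the charges drawn on the metal and on its ring cancel. An ethylene bridge joins N1, which carries the methanesulfonyl group, to N6, which carries H6 and a further hydrogen; both nitrogens are bound to Ir7, as is the hydride H7. As drawn, C5-H7 and O4-H6 form while Ir7-H7 and N6-H6 break. The ketone becomes a secondary alcohol at C5, and the drawing gives that carbon a defined configuration, while the pyrazole and the hydroxypropylthio chain stay untouched.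

Which arrangement of the ketone on the complex did the path take? The aromatic ring on C5 points away from the ring ligand of Ir7, and the opposite arrangement was not computed. Do the hydride and the proton travel in one event? The hydride still bridges metal and carbon at the saddle point, nearer to carbon, while the proton is on the move. How far has H6 travelled at the top? N6-H6 is 1.02 Å at the outset and 1.25 Å at the top, and no length is given for O4-H6 at the saddle point, where the method is less sure. How far has the hydride travelled? Ir7-H7 runs from 1.58 Å at the outset to 1.80 Å at the top; at the top C5-H7 is 1.28 Å, at the finish 1.10 Å. At the top the angle Ir7-H7-C5 comes to 152°, and the angle N6-H6-O4 is 163° at the top. At the top O4-C5 reads 1.32 Å; it is 1.22 Å at the outset and 1.42 Å at the finish. The diamine stays bound to Ir7 at both ends of the step. Ir7-N6 goes from 2.14 Å through 2.08 Å at the top to 1.93 Å, and at the outset Ir7-N1 is 2.11 Å, at the top 2.06 Å, at the finish 2.02 Å. At the finish O4-H6 comes to 0.97 Å.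

OrbMol v2 aims to copy ωB97M-V/def2-TZVPD, and a small network trained at that level on like steps corrected the electronic energies. The electronic energies contain no zero-point energy, while a hydrogen moves in this step. The measure is gas-phase electronic energy, from the starting minimum. The path crosses a 31.1 kcal/mol barrier. Just one starting conformer and arrangement of the partners was followed. The step ends 14.5 kcal/mol above its start, leaving 16.6 kcal/mol for the reverse step.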